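What sits on the atoms that will react? In `Fc1ccc([N:1]=[N+:6]=[N-:4])cc1` the azide chain runs N1, N6, N4. N1 is bonded to a benzene ring with fluorine in the para position, N6 carries the formal positive charge, and N4, the end atom, carries the formal negative charge and no substituent. In `c1cncc(C[C:7]#[CH:9])c1` a triple bond joins C7 and C9. C9 is the terminal carbon and bears one hydrogen. C7 bears a methylene group, and that methylene carbon is bonded to a pyridine ring.

Which bonds are new on the right-hand side? The whole step reads `Fc1ccc([N:1]=[N+:6]=[N-:4])cc1.c1cncc(C[C:7]#[CH:9])c1>>Fc1ccc(-[n:1]2[n:6][n:4][cH:9][c:7]2Cc2cccnc2)cc1`. Two bonds form, N1-C7 and N4-C9, and they close a five-membered ring of N1, N6, N4, C9 and C7. In `Fc1ccc(-[n:1]2[n:6][n:4][cH:9][c:7]2Cc2cccnc2)cc1` the fluorinated ring stands on N1, the neighbouring ring carbon C7 holds the methylene group, and C9 keeps its hydrogen. The step drawn here, read from left to right, is a 1,3-dipolar cycloaddition of an azide to an alkyne.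

On which structures do the energies rest? The saddle point and the minima on both sides were optimised at B3LYP-D3(BJ)/def2-SVP in the gas phase, and each other level here is a single point on those structures. Unless something else is named, an energy here is an electronic energy at B3LYP-D3(BJ)/def2-SVP in the gas phase and a barrier is counted from the separated molecules.

How high is the barrier to closing this ring, and how far does that number differ from level to level? The shifts come before the barriers themselves.

What happens when only the basis set is exchanged? From B3LYP-D3(BJ)/def2-SVP to B3LYP-D3(BJ)/6-31G(d)//B3LYP-D3(BJ)/def2-SVP the barrier, counted from the separated molecules, falls by 2.1 kcal/mol; both barriers are in electronic energy in the gas phase.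

And the level that keeps this new basis set and takes another functional? From B3LYP-D3(BJ)/def2-SVP to M06-2X/6-31G(d)//B3LYP-D3(BJ)/def2-SVP the barrier, counted from the separated molecules, rises by 4.6 kcal/mol; both barriers are in electronic energy in the gas phase.

What of the two remaining levels, which share a basis set of their own and each have a functional of their own? For the one, from B3LYP-D3(BJ)/def2-SVP to PBE0-D3(BJ)/def2-TZVP//B3LYP-D3(BJ)/def2-SVP the barrier, counted from the separated molecules, rises by 4.3 kcal/mol; both barriers are in electronic energy in the gas phase. For the other, from B3LYP-D3(BJ)/def2-SVP to ωB97X-D/def2-TZVP//B3LYP-D3(BJ)/def2-SVP the barrier, counted from the separated molecules, rises by 8.6 kcal/mol; both barriers are in electronic energy in the gas phase.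

With the shifts settled, how high does the barrier itself stand at each level, taken in the same order? In the calculation, keeping the structures of the saddle point and of the minima on both sides as B3LYP-D3(BJ)/def2-SVP gave them, the barrier in electronic energy above the separated molecules in the gas phase is 10.9 kcal/mol at B3LYP-D3(BJ)/def2-SVP, 8.8 kcal/mol at B3LYP-D3(BJ)/6-31G(d), 15.5 kcal/mol at M06-2X/6-31G(d), 15.2 kcal/mol at PBE0-D3(BJ)/def2-TZVP and 19.5 kcal/mol at ωB97X-D/def2-TZVP.

What energy separates the two sides of the step, the azide and the alkyne on the left and the triazole ring on the right? The step comes with a -72.7 kcal/mol reaction energy between the separate, relaxed molecules of the two sides, in electronic energy at B3LYP-D3(BJ)/def2-SVP in the gas phase. Beside it stands a -75.2 kcal/mol reaction energy between the separate, relaxed molecules of the two sides, in electronic energy at B3LYP-D3(BJ)/6-31G(d)//B3LYP-D3(BJ)/def2-SVP in the gas phase. The next entry is a -77.2 kcal/mol reaction energy between the separate, relaxed molecules of the two sides, in electronic energy at M06-2X/6-31G(d)//B3LYP-D3(BJ)/def2-SVP in the gas phase. Then comes a -75.1 kcal/mol reaction energy between the separate, relaxed molecules of the two sides, in electronic energy at PBE0-D3(BJ)/def2-TZVP//B3LYP-D3(BJ)/def2-SVP in the gas phase. The series closes with a -72.3 kcal/mol reaction energy between the separate, relaxed molecules of the two sides, in electronic energy at ωB97X-D/def2-TZVP//B3LYP-D3(BJ)/def2-SVP in the gas phase.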